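Question: follow the cycloaddition of `[CH:3]#[N+:9][O-:1]` to `[CH2:6]=[C:2](OC(C)=O)C(=O)OC` along its computed path, and say where the transition state lies, what the barrier is, and how the two new bonds change.

Two bonds have to be made: C3-C2 forms and O1-C6 forms. No bond of the drawn structures is broken outright. With labels, the whole reaction is `[CH:3]#[N+:9][O-:1].COC(=O)[C:2](OC(C)=O)=[CH2:6]>>COC(=O)[C@:2]1(OC(C)=O)[CH:3]=[N:9][O:1][CH2:6]1`.

Start with the three-atom partner, `[CH:3]#[N+:9][O-:1]`. Its chain runs from C3 through N9 to O1. C3 carries one hydrogen and is triply bonded to N9. N9 bears the formal positive charge and O1 the formal negative charge. The two ends of this chain, C3 and O1, are the atoms that must find new neighbours.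

The other partner is the alkene `COC(=O)[C:2](OC(C)=O)=[CH2:6]`. C6 is a plain methylene end. C2 carries both the methyl ester group and the acetoxy group. In the product `COC(=O)[C@:2]1(OC(C)=O)[CH:3]=[N:9][O:1][CH2:6]1`, C3 is joined to the substituted carbon C2, and O1 is joined to the methylene carbon C6. The product therefore holds a ring of five atoms, made up of C2, C3, N9, O1 and C6, and C2 has become a stereocentre with four different neighbours.

The bonds inside the two partners must give way as the ring closes. C3-N9 drops to a double bond. C2-C6 drops to a single bond. At the transition state the reacting atoms form a ring of five atoms, with the carbonyl group of the methyl ester s-cis to the reacting C2-C6 double bond.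

Three things are open. Where on the path does the transition state lie? How high is it? Do the two new bonds change in one go, and which of them has come further at the top?

Two conventions are needed for the answers. On the energies, barriers are counted from the complex of the two partners; unless something else is named they are given in electronic energy, in the gas phase, at B3LYP-D3(BJ)/def2-SVP. On the bonds, by bond order is meant the Wiberg bond order in the IAO basis, by charge the IAO charge.

Begin at the reactant end and look at the two gaps that have to close, from C3 to C2 and from O1 to C6. The computed path shows that 4% into the stretch of the path in which the bonds change, the electronic energy at B3LYP-D3(BJ)/def2-SVP in the gas phase stands at 10.9 kcal/mol above the complex of the two partners; C3-C2 is 2.67 Å long (bond order 0.04), O1-C6 is 2.45 Å long (0.07).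

Next, look for the top of the profile. According to the calculation, the transition state lies at 39% of the stretch of the path in which the bonds change. Seen from the bonds, judged by how far the bond changes have come, the transition state is early. The climb to this saddle point comes out as a barrier of 19.2 kcal/mol in electronic energy above the complex of the two partners at B3LYP-D3(BJ)/def2-SVP in the gas phase. A single-point energy on the same geometry gives a barrier of 20.7 kcal/mol in electronic energy above the complex of the two partners at ωB97M-V/def2-TZVP//B3LYP-D3(BJ)/def2-SVP in the gas phase.

Now the question of the two new bonds at the top. There, O1-C6 and C3-C2 are about equally far along at the transition state. As for the course of the whole change, along the path the bonds change in one stage.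

What remains is the product end, where the same two distances and the energy are the things to read. In the optimised path, 97% into the stretch of the path in which the bonds change, the electronic energy at B3LYP-D3(BJ)/def2-SVP in the gas phase stands at 21.4 kcal/mol below the complex of the two partners; C3-C2 is 1.61 Å long (bond order 0.91), O1-C6 is 1.59 Å long (0.87).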